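The 2-furyl member: `[CH:9]#[CH:4].c1coc(O[BH:8]Oc2ccco2)c1>>c1coc(O[B:8](Oc2ccco2)[CH:9]=[CH2:4])c1`. The cyclopropyl member: `[CH:9]#[CH:4].C1CC1O[BH:8]OC1CC1>>C1CC1O[B:8](OC1CC1)[CH:9]=[CH2:4]`. Each of the two reactions drawn here, read from left to right, is a hydroboration of an alkyne by a free monomeric borane, boron and hydrogen adding to one side over four centres.

Single change between the structures: the group on the borane's oxygens, 2-furyl in the 2-furyl member and cyclopropyl in the cyclopropyl member. Each borane carries two copies of it. In the 2-furyl member the group is a five-membered ring of four carbons and one oxygen, with two ring double bonds as drawn, tied to the borane oxygen through the ring carbon next to the ring oxygen. In the cyclopropyl member it is a three-membered ring of carbon alone, tied through one ring carbon.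

Position: each group stands on an oxygen, and that oxygen stands on B8. The group is on no reacting atom, and its oxygen is next to one. B8 holds those two oxygens plus one hydrogen, H8. The other molecule is acetylene in both members: C9 and C4 joined by a triple bond, one hydrogen on each.

Bond changes, the same for both members: C9-B8 forms, C4-H8 forms, B8-H8 breaks. C9-C4, triple in the reactant, is drawn double in the product.

Products: a vinylborane in each member. B8 keeps both oxygens with their groups and holds C9 in place of H8. C9 keeps its hydrogen, and C4 ends as a methylene end carrying its own hydrogen and the former H8.

The zero of both barriers is the separated molecules; each structure is optimised at B3LYP-D3(BJ)/def2-SVP, and the harmonic frequencies are computed on it at the same level; no lower barrier is named where the two lie within 1.0 kcal/mol; all barriers here come from one level, B3LYP-D3(BJ)/def2-SVP, in the gas phase; for the free energies every molecule counts as an ideal gas at 1 atm and 298.15 K; the free energy, unlike the electronic energy, counts that two separate molecules give up free motion to reach one saddle point. The 2-furyl member's barrier stands at 21.9 kcal/mol and the cyclopropyl member's at 29.6 kcal/mol in electronic energy; the 2-furyl member's is the lower by 7.7 kcal/mol. The barriers in free energy are 32.0 kcal/mol for the 2-furyl member and 40.9 kcal/mol for the cyclopropyl member: the two lie 8.9 kcal/mol apart, and the 2-furyl member has the lower barrier. The barriers move by +10.1 kcal/mol for the 2-furyl member and by +11.3 kcal/mol for the cyclopropyl member between electronic energy and free energy; the gap, the cyclopropyl member's barrier less the 2-furyl member's, goes from +7.7 kcal/mol to +8.9 kcal/mol: a move of 1.2 kcal/mol. Across 37 counted pairs of 43 reactions in this class, the sizes of the moves have these medians: 12.0 kcal/mol for a barrier, 0.6 kcal/mol for a gap; for eight of ten gaps the move is 1.3 kcal/mol or less; of the 30 pairs whose gap is called in electronic energy, the order in free energy is the same in 30, the reverse in none and too close to call in none; the count takes in this pair too. Should a further pair of this class come up, the gap in free energy is estimated as the gap in electronic energy, plus or minus 1.3 kcal/mol in eight cases of ten; a single barrier is another matter: its median move, 12.0 kcal/mol, is at least twice the gap's, 0.6 kcal/mol; the 1.3 kcal/mol comes from the spread of the gaps' moves and says nothing of the error of the harmonic treatment. Here the gap moves by 1.2 kcal/mol, which is within the allowance of 1.3 kcal/mol; the 2-furyl member has the lower barrier in electronic energy and in free energy alike: the order holds.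

How often such an estimate holds was counted on some computed cases of the class; for further cases it may hold less often.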